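In `C[C:1]#[N+:6][CH2-:3].CC(C)/[CH:2]=[CH:8]/[N+](=O)[O-]>>CC(C)[C@@H:2]1[C:1](C)=[N:6][CH2:3][C@H:8]1[N+](=O)[O-]`, the list of bonds to break is empty, and two bonds form: C1-C2 and C3-C8. The step drawn here, read from left to right, is a 1,3-dipolar cycloaddition of a nitrile ylide to an alkene.

Take the partners one at a time. The ylide has a chain of three reacting atoms: C1, N6 and C3. C1 bears a methyl group and is tied to N6 by a triple bond as drawn. N6 carries a formal positive charge and is singly bonded to C3. C3 is a methylene end, with two hydrogens and a formal negative charge.

The alkene brings two reacting atoms, C2 and C8, joined by a double bond and drawn trans. Each of them bears one hydrogen. C2 carries the isopropyl group, and C8 carries the nitro group. So the pairing runs like this: the carbon with the methyl group, C1, meets the carbon with the isopropyl group, C2, and the methylene end, C3, meets the carbon with the nitro group, C8. In the same step, C2-C8 drops to a single bond.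

What is new in the product is a five-membered ring made of C1, C2, C8, C3 and N6. C1 and N6 now share a double bond, and the formal charges on N6 and C3 are gone. C2 and C8 are both stereocentres as drawn, and C3 is now a ring methylene.

Both barriers are electronic energies in the gas phase, counted from the complex of the two partners, on geometries from B3LYP-D3(BJ)/def2-SVP. The two molecules first bind to a complex that lies 8.3 kcal/mol below them at B3LYP-D3(BJ)/def2-SVP; the saddle point lies above that complex and 5.8 kcal/mol below the separated molecules: hence the barriers here count from the complex. One caution: in a basis of this size each partner borrows the other's basis functions once the two are close, which lowers the complex and the transition state by a few kcal/mol against the separated molecules (basis-set superposition). The barrier of this step: 2.5 kcal/mol at B3LYP-D3(BJ)/def2-SVP; 3.6 kcal/mol at ωB97M-V/def2-TZVP; the move, +1.1 kcal/mol. Eight of ten of the 193 steps of its class computed alike show a move between +0.5 kcal/mol and +1.9 kcal/mol, with a median of +1.3 kcal/mol: this step lies inside that span. The barrier at B3LYP-D3(BJ)/def2-SVP with the class's median added came within 0.8 kcal/mol of the barrier at ωB97M-V/def2-TZVP in eight of ten or more of these steps: allow for as much on a next step of the class. For this step the sum is 3.8 kcal/mol and the barrier at ωB97M-V/def2-TZVP 3.6 kcal/mol: 0.2 kcal/mol apart, within the allowance; without the median added the miss is 1.1 kcal/mol; this step is one of the 193 steps counted.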